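Which bonds have to be made and broken in `C[Se@:7](=[O:9])[CH2:6][CH2:3]c1ccco1>>C[Se:7][OH:9].c1coc([CH:3]=[CH2:6])c1`? As drawn, from left to right, this step is a selenoxide syn elimination. You make H3-O9, and you break H3-C3 and C6-Se7. What is the reactant? It is a selenoxide: Se7 carries a methyl group, the oxygen O9 on a double bond, and the carbon C6 of a two-carbon chain. C6 holds two hydrogens. The other end of that chain, C3, bears H3, one further hydrogen and a furan ring, joined through the ring carbon next to the ring oxygen. Where does H3 go? It passes from C3 to O9. Meanwhile Se7-O9 drops to a single bond, and C3-C6 rises to a double bond. What do you have on the product side? One molecule is a selenenic acid: Se7 keeps its methyl group and its bond to O9, and O9 now holds the former H3. The other is a furan bearing a vinyl group, made up of C3 and C6, with C6 as the methylene end. At the saddle point, the reacting atoms H3, C3, C6, Se7 and O9 form a ring of five atoms. The level is B3LYP-D3(BJ)/def2-SVP throughout, and the kind of energy is electronic; every barrier is taken from the reactant at its lowest located minimum; the geometries are those optimised in the gas phase, and a solvent model enters by single-point energies on them. This step's barrier stands at 18.4 kcal/mol in a conductor-like polarizable continuum model of acetonitrile and at 17.6 kcal/mol in the SMD (solvation model based on density) continuum model of acetonitrile, a shift of -0.8 kcal/mol with the change of model. In the class as counted, 148 steps, the shift of the barrier has -0.4 kcal/mol as its median and -0.7 kcal/mol to -0.1 kcal/mol as the span of eight in ten; this step, itself counted, lies below that span. For a further step that belongs to this class, the barrier in the SMD model of acetonitrile is estimated as the one in the conductor-like model of acetonitrile less 0.4 kcal/mol; the margin on that is 0.3 kcal/mol (so far does the span reach from its median); the margin takes up the spread of the shift: how near a continuum model comes to a real solvent is another matter; more than half of the median shift is margin here (0.3 kcal/mol of 0.4 kcal/mol): the direction carries to a further step, the size much less so. Taking this step as the case, 18.4 kcal/mol less 0.4 kcal/mol is 18.0 kcal/mol, and the calculation in the SMD model of acetonitrile has 17.6 kcal/mol, a distance of 0.4 kcal/mol, outside the margin; with nothing taken off the gap would be 0.8 kcal/mol. On the same geometries the more reliable ωB97M-V/def2-TZVP puts this step's gas-phase barrier 7.3 kcal/mol higher than B3LYP-D3(BJ)/def2-SVP does.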